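Which bonds have to be made and broken in `[N-:2]=[N+:5]=[O:7].CC[C:8](C(=O)OC)=[CH2:6]>>CC[C@:8]1(C(=O)OC)[O:7][N:5]=[N:2][CH2:6]1`, and how high is the barrier of this step?

The step drawn here, read from left to right, is a 1,3-dipolar cycloaddition of nitrous oxide to an alkene.

Two bonds have to be made, O7-C8 and N2-C6. Nothing is broken outright: O7-N5 drops to a single bond, and C8-C6 drops to a single bond. One molecule is nitrous oxide, a chain of three atoms, N2, N5 and O7, drawn with double bonds along it, a formal negative charge on the end atom N2 and a formal positive charge on the middle atom N5. The other is an alkene with its double bond between C8 and C6. C6 is a methylene end, and C8 carries an ethyl group and a methyl ester group, joined through the ester's carbonyl carbon. The product is a neutral ring of five atoms with no formal charges left. In it, C8 is a stereocentre bearing O7, C6, the ethyl group and the ester group, and C6 is a methylene group between C8 and N2.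

The geometries come from B3LYP-D3(BJ)/def2-SVP; the barriers, electronic energies in the gas phase, count from the separated molecules.

The barrier of this step: 22.1 kcal/mol at B3LYP-D3(BJ)/def2-SVP; 25.8 kcal/mol at B3LYP-D3(BJ)/def2-TZVP; the move, +3.7 kcal/mol.

Of its class 79 steps are computed alike: for them that move has a median of +3.5 kcal/mol, and eight of ten lie between +3.0 kcal/mol and +4.1 kcal/mol: this step lies inside that span.

Take the barrier at B3LYP-D3(BJ)/def2-SVP of a next step computed alike and add the median of its class; the barrier at B3LYP-D3(BJ)/def2-TZVP should lie within 0.6 kcal/mol of that: the sum lay that near in eight of ten or more of the steps counted.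

For this step the sum of 22.1 kcal/mol and the median is 25.6 kcal/mol; the barrier at B3LYP-D3(BJ)/def2-TZVP is 25.8 kcal/mol, 0.2 kcal/mol away, within the allowance; without the median the distance is 3.7 kcal/mol.

This step is one of the 79 steps counted.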